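`COC(=O)[C:8]1(C(=O)OC)[CH2:5][N:2]1c1cc(F)cc(F)c1`

The bonds in play are C8-C5 and N2-C5, and I read them off the drawn step: `COC(=O)[C:8]1(C(=O)OC)[CH2:5][N:2]1c1cc(F)cc(F)c1>>COC(=O)[C-:8](C(=O)OC)[N+:2](c1cc(F)cc(F)c1)=[CH2:5]`. C8-C5 breaks. N2-C5 rises to a double bond. As drawn, from left to right, this step is a ring opening of an aziridine to an azomethine ylide. The reactant holds a three-membered ring, and that ring opens here. C8 carries two ester groups. N2 carries the difluorophenyl ring. On the right, C8 bears a formal negative charge and N2 a formal positive one. One molecule goes to one molecule, with no partner coming in.

I have three things to ask. How high is the saddle point of this step? How far does that number move when I change the kind of energy? How far does it move when I change the level of theory?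

I fix the convention now: unless something else is named, an energy here is an electronic energy at ωB97M-V/def2-TZVP on geometries from B3LYP-D3(BJ)/def2-SVP in the gas phase, and a barrier is counted from the reactant at its lowest located minimum. The calculation gives a barrier of 35.8 kcal/mol in electronic energy above the reactant at its lowest located minimum at ωB97M-V/def2-TZVP//B3LYP-D3(BJ)/def2-SVP in the gas phase.

Now the kind of energy, one term at a time. Zero-point energy is the vibrational energy a molecule keeps even in its lowest vibrational state. With that term the step has a barrier of 34.1 kcal/mol in electronic energy with zero-point energy above the reactant at its lowest located minimum at ωB97M-V/def2-TZVP//B3LYP-D3(BJ)/def2-SVP in the gas phase. Going from electronic energy to electronic energy with zero-point energy at B3LYP-D3(BJ)/def2-SVP in the gas phase lowers the barrier, counted from the reactant at its lowest located minimum, by 1.7 kcal/mol.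

Enthalpy is next, and the step has a barrier of 34.1 kcal/mol in enthalpy above the reactant at its lowest located minimum at ωB97M-V/def2-TZVP//B3LYP-D3(BJ)/def2-SVP in the gas phase. Going from electronic energy to enthalpy at B3LYP-D3(BJ)/def2-SVP in the gas phase lowers the barrier, counted from the reactant at its lowest located minimum, by 1.6 kcal/mol.

I move on to free energy, where the step carries a barrier of 33.8 kcal/mol in free energy (harmonic, 1 atm) above the reactant at its lowest located minimum at ωB97M-V/def2-TZVP//B3LYP-D3(BJ)/def2-SVP in the gas phase. Going from electronic energy to free energy (harmonic, 1 atm) at B3LYP-D3(BJ)/def2-SVP in the gas phase lowers the barrier, counted from the reactant at its lowest located minimum, by 1.9 kcal/mol.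

I switch the low modes to Grimme's treatment, and the step carries a barrier of 34.0 kcal/mol in free energy (low modes after Grimme, 1 atm) above the reactant at its lowest located minimum at ωB97M-V/def2-TZVP//B3LYP-D3(BJ)/def2-SVP in the gas phase. Going from electronic energy to free energy (low modes after Grimme, 1 atm) at B3LYP-D3(BJ)/def2-SVP in the gas phase lowers the barrier, counted from the reactant at its lowest located minimum, by 1.8 kcal/mol.

The standard state is the last thing I change. With harmonic modes I now have a barrier of 33.8 kcal/mol in free energy (harmonic, 1 M) above the reactant at its lowest located minimum at ωB97M-V/def2-TZVP//B3LYP-D3(BJ)/def2-SVP in the gas phase. Going from electronic energy to free energy (harmonic, 1 M) at B3LYP-D3(BJ)/def2-SVP in the gas phase lowers the barrier, counted from the reactant at its lowest located minimum, by 1.9 kcal/mol. With Grimme's treatment I have a barrier of 34.0 kcal/mol in free energy (low modes after Grimme, 1 M) above the reactant at its lowest located minimum at ωB97M-V/def2-TZVP//B3LYP-D3(BJ)/def2-SVP in the gas phase. Going from electronic energy to free energy (low modes after Grimme, 1 M) at B3LYP-D3(BJ)/def2-SVP in the gas phase lowers the barrier, counted from the reactant at its lowest located minimum, by 1.8 kcal/mol.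

Now I keep the structures and change only the level. Keeping the structures of the saddle point and of the minima on both sides as B3LYP-D3(BJ)/def2-SVP gave them, the barrier in electronic energy above the reactant at its lowest located minimum in the gas phase is 29.3 kcal/mol at B3LYP-D3(BJ)/def2-SVP, 32.8 kcal/mol at PBE0-D3(BJ)/def2-TZVP, 35.1 kcal/mol at ωB97X-D/6-311+G(d,p), 35.0 kcal/mol at ωB97X-D/def2-TZVP and 35.8 kcal/mol at ωB97M-V/def2-TZVP. Three shifts stand against the level of the geometries. Going from B3LYP-D3(BJ)/def2-SVP to PBE0-D3(BJ)/def2-TZVP//B3LYP-D3(BJ)/def2-SVP, in electronic energy in the gas phase, raises the barrier, counted from the reactant at its lowest located minimum, by 3.5 kcal/mol. Next, going from B3LYP-D3(BJ)/def2-SVP to ωB97X-D/6-311+G(d,p)//B3LYP-D3(BJ)/def2-SVP, in electronic energy in the gas phase, raises the barrier, counted from the reactant at its lowest located minimum, by 5.8 kcal/mol. Then, going from B3LYP-D3(BJ)/def2-SVP to ωB97X-D/def2-TZVP//B3LYP-D3(BJ)/def2-SVP, in electronic energy in the gas phase, raises the barrier, counted from the reactant at its lowest located minimum, by 5.7 kcal/mol.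

Where does the step lead? I still have to place the end of the path, with C8 and N2 carrying their formal charges. The step has an 8.6 kcal/mol reaction energy in electronic energy between the minima at the two ends of the path at B3LYP-D3(BJ)/def2-SVP in the gas phase. It also has a 15.6 kcal/mol reaction energy in electronic energy between the minima at the two ends of the path at ωB97M-V/def2-TZVP//B3LYP-D3(BJ)/def2-SVP in the gas phase.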